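Question: which bonds change in the step drawn below, how far and which way is its barrier corrected, and what margin does a further reaction of its class need?

In `C[Se@@:3](=[O:8])[CH2:7][CH2:9]CCl>>C[Se:3][OH:8].ClC[CH:9]=[CH2:7]`, Se3 carries three groups as drawn: a methyl group, the doubly bonded oxygen O8 and the methylene carbon C7. C7 is joined to C9, a second methylene carbon, and H9 is one of the two hydrogens on C9. C9 also carries a chloromethyl group, and the chlorine stands on the unlabelled carbon of that group, the third carbon of the chain counted from Se3. The step drawn here, read from left to right, is a selenoxide syn elimination.

The left side is one molecule, with a configuration drawn at Se3 and no formal charge on any atom; the right side holds two molecules, also drawn with no formal charge. Read along the bonds of the reactant, the reacting atoms run O8, Se3, C7, C9, H9, with O8 and H9 at the two ends of that run and no bond between them. The step joins those two ends: H9-O8 forms. H9-C9 breaks, and C9 gives up that hydrogen. C7-Se3 breaks, and the carbon chain parts from selenium. C9-C7 rises to a double bond.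

What is new on the selenium side is the hydrogen on O8, which is now singly bonded to Se3, and Se3 bears two groups with no configuration drawn. What is new on the carbon side is the double bond, with C7 as a methylene end and C9 bearing one hydrogen and the chloromethyl group. The methyl group and the carbon-chlorine bond stand unchanged on both sides.

In this class one molecule passes through the saddle point; level, geometries and harmonic frequencies: B3LYP-D3(BJ)/def2-SVP; an ideal gas, 298.15 K, 1 atm; barriers count from the reactant at its lowest located minimum. From electronic to Gibbs free energy a barrier adds three changes: zero-point energy, thermal enthalpy, and entropy times minus the temperature. The barrier goes from 19.1 kcal/mol in electronic energy to 15.2 kcal/mol in free energy: by -3.9 kcal/mol. In the 69 reactions counted for this class the median correction is -3.6 kcal/mol, four in five from -4.3 kcal/mol to -3.0 kcal/mol; here it lies inside that range. Among these reactions a correction of -3.6 kcal/mol brought the electronic barrier to the one in free energy, within a margin of 0.7 kcal/mol, in at least four cases in five. Here: 15.5 kcal/mol with the median correction, 15.2 kcal/mol by the calculation: 0.3 kcal/mol apart, inside the margin.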